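Student: What happens, bond by bond, when `N=C1OCCO1` gives up both hydrogens of one ring carbon as dihydrogen, and how high is the climb?

Tutor: Start with what the drawing shows. The reactant is a five-membered ring with two ring oxygens, two methylene carbons and one carbon that bears an exocyclic imine nitrogen. With labels it is `N=C1OC[CH2:6][O:9]1`. C6 is one of the methylene carbons. It carries H6a and H6b, and its ring neighbours are O9 and the other methylene carbon. The products are `[H][H]` and `[H]/N=C1\OC[C-:6]=[O+:9]1`. In the drawn products C6 has no hydrogen and a formal negative charge, while O9 has a formal positive charge. So C6-H6a breaks, C6-H6b breaks, and H6a-H6b forms. In the drawing O9-C6 rises to a double bond. The reacting atoms C6, H6a and H6b make a ring of three atoms at the transition state.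

What would one expect from these structures alone? A forecaster reasoned that two strong bonds to hydrogen would have to be given up for a single new one. It reasoned that the arrangement of the departing hydrogens around the carbon would be awkward, so the barrier should be very costly. The forecaster thought that the lone pair of the neighbouring oxygen would ease this cost somewhat. The forecaster judged the reaction to be strongly uphill, so it expected a late transition state. The forecaster pictured the two hydrogens in different roles, so it expected the bond to H6a to change before the bond to H6b. The forecaster held that no intermediate would appear and that the path would run in one stage.

Now follow the path itself. Two conventions come first: energies are given in electronic energy at B3LYP-D3(BJ)/def2-SVP in the gas phase, unless something else is named, and a barrier is counted from the minimum at the reactant end of the path. Also, by bond order is meant the Wiberg bond order in the IAO basis, by charge the IAO charge.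

On the climb, look at the distance between the two hydrogens and at the two bonds from C6 to them: at 28% of the stretch of the path in which the bonds change the electronic energy at B3LYP-D3(BJ)/def2-SVP in the gas phase is 85.7 kcal/mol above the minimum at the reactant end of the path, with H6a-H6b at 1.06 Å (bond order 0.22), C6-H6a at 1.66 Å (0.64), C6-H6b at 1.17 Å (0.71).

Where does the top lie? The calculation gives an 89.0 kcal/mol barrier in electronic energy above the minimum at the reactant end of the path at B3LYP-D3(BJ)/def2-SVP in the gas phase. Beside it stands a 92.1 kcal/mol barrier in electronic energy above the minimum at the reactant end of the path at ωB97M-V/def2-TZVP//B3LYP-D3(BJ)/def2-SVP in the gas phase. On the height, the blind forecast of 85.0 kcal/mol for the barrier in electronic energy above the minimum at the reactant end of the path at B3LYP-D3(BJ)/def2-SVP in the gas phase came out 4.0 kcal/mol too low. As for the place of the top on the path, the transition state comes at 41% of the stretch of the path in which the bonds change. On that question, the blind forecast that the transition state would be late does not hold: judged by how far the bond changes have come, the transition state is central.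

Do the two bonds from C6 go one after the other? For the bond to H6a the calculation finds that C6-H6a reaches half of its change at 40% of the stretch of the path in which the bonds change, and for the bond to H6b that C6-H6b reaches half of its change at 44% of that stretch. On the sequence, the blind forecast that C6-H6a would change before C6-H6b along the path stays open: the calculation does not settle it.

Beyond the top, look at what is left between C6 and the two hydrogens, and at the pair of hydrogens itself. Near the product end, at 97% of the stretch of the path in which the bonds change the electronic energy at B3LYP-D3(BJ)/def2-SVP in the gas phase is 79.3 kcal/mol above the minimum at the reactant end of the path, with H6a-H6b at 0.77 Å (bond order 0.93), C6-H6a at 2.58 Å (0.06), C6-H6b at 2.02 Å (0.07).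

How many stages does all this make? On the course of the path, the blind forecast that the path would run in one stage holds: along the path the bonds change in one stage.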